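`O=C[C@H]1[C@H](C(F)(F)F)[C@H:6]2[N:9]=[N:1][C@@H:5]1[CH:4]=[N:2]2`

The structure has two bridgehead carbons, C5 and C6, and three bridges of two atoms each between them. One bridge is N1 double-bonded to N9. Another is C4 double-bonded to N2, with N2 attached to C6. The third is a pair of saturated ring carbons: the one next to C5 carries the aldehyde group, and the one next to C6 carries the trifluoromethyl group. Neither group stands on an atom whose drawn bonds change.

The step as drawn is `O=C[C@H]1[C@H](C(F)(F)F)[C@H:6]2[N:9]=[N:1][C@@H:5]1[CH:4]=[N:2]2>>O=C[C@H]1[C@H](C(F)(F)F)[CH:6]=[N:2][CH:4]=[CH:5]1.[N:1]#[N:9]`. The step drawn here, read from left to right, is a retro-Diels-Alder loss of dinitrogen from the bridged adduct of an azine and an alkene or allene.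

Reading the drawing, C5-N1 and N9-C6 break. N1-N9 rises to a triple bond and leaves as dinitrogen. C5-C4 rises to a double bond, C6-N2 rises to a double bond, and N2-C4 drops to a single bond. What remains is a six-membered ring with one nitrogen, with the aldehyde and trifluoromethyl groups still on their carbons.

Two things are open. How high is the barrier to losing dinitrogen, and how far does that figure differ from one level to another? And what is the energy difference between the two sides of the reaction at each level?

The saddle point and the minima on both sides were optimised at B3LYP-D3(BJ)/def2-SVP, and every other level in this text is a single point on those geometries. Here the level is B3LYP-D3(BJ)/def2-SVP in the gas phase, energies are told in electronic energy and a barrier is measured from the reactant at its lowest located minimum, save where something else is named.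

The shifts come before the barriers, one level at a time. To begin with, in electronic energy in the gas phase, the change from B3LYP-D3(BJ)/def2-SVP to B3LYP/6-31G(d)//B3LYP-D3(BJ)/def2-SVP moves the barrier, counted from the reactant at its lowest located minimum, by 0.3 kcal/mol: the two values count as about the same. Next, in electronic energy in the gas phase, the change from B3LYP-D3(BJ)/def2-SVP to B3LYP-D3(BJ)/def2-TZVP//B3LYP-D3(BJ)/def2-SVP lowers the barrier, counted from the reactant at its lowest located minimum, by 1.4 kcal/mol. The remaining three levels share one functional and differ in basis set. For the first of these, in electronic energy in the gas phase, the change from B3LYP-D3(BJ)/def2-SVP to M06-2X/6-31G(d)//B3LYP-D3(BJ)/def2-SVP raises the barrier, counted from the reactant at its lowest located minimum, by 2.8 kcal/mol. For the second, in electronic energy in the gas phase, the change from B3LYP-D3(BJ)/def2-SVP to M06-2X/6-311+G(d,p)//B3LYP-D3(BJ)/def2-SVP raises the barrier, counted from the reactant at its lowest located minimum, by 2.0 kcal/mol. And for the third, in electronic energy in the gas phase, the change from B3LYP-D3(BJ)/def2-SVP to M06-2X/def2-TZVP//B3LYP-D3(BJ)/def2-SVP raises the barrier, counted from the reactant at its lowest located minimum, by 1.8 kcal/mol.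

Now the barriers themselves, in the same order, starting from the geometry's own level. The calculation puts the step at a 6.9 kcal/mol barrier at B3LYP-D3(BJ)/def2-SVP in the gas phase, in electronic energy, above the reactant at its lowest located minimum. The first single point comes out at a 6.6 kcal/mol barrier at B3LYP/6-31G(d)//B3LYP-D3(BJ)/def2-SVP in the gas phase, in electronic energy, above the reactant at its lowest located minimum. The second has a 5.5 kcal/mol barrier at B3LYP-D3(BJ)/def2-TZVP//B3LYP-D3(BJ)/def2-SVP in the gas phase, in electronic energy, above the reactant at its lowest located minimum. The third carries a 9.7 kcal/mol barrier at M06-2X/6-31G(d)//B3LYP-D3(BJ)/def2-SVP in the gas phase, in electronic energy, above the reactant at its lowest located minimum. The fourth stands at an 8.9 kcal/mol barrier at M06-2X/6-311+G(d,p)//B3LYP-D3(BJ)/def2-SVP in the gas phase, in electronic energy, above the reactant at its lowest located minimum. The order ends with an 8.7 kcal/mol barrier at M06-2X/def2-TZVP//B3LYP-D3(BJ)/def2-SVP in the gas phase, in electronic energy, above the reactant at its lowest located minimum.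

What lies between the bridged starting material and the two products, the six-membered ring and dinitrogen? Taking the levels in the same order, the step starts with a reaction energy of -31.4 kcal/mol at B3LYP-D3(BJ)/def2-SVP in the gas phase, in electronic energy, between the separate, relaxed molecules of the two sides. The first single point has a reaction energy of -35.1 kcal/mol at B3LYP/6-31G(d)//B3LYP-D3(BJ)/def2-SVP in the gas phase, in electronic energy, between the separate, relaxed molecules of the two sides. The second shows a reaction energy of -37.5 kcal/mol at B3LYP-D3(BJ)/def2-TZVP//B3LYP-D3(BJ)/def2-SVP in the gas phase, in electronic energy, between the separate, relaxed molecules of the two sides. The third comes to a reaction energy of -30.6 kcal/mol at M06-2X/6-31G(d)//B3LYP-D3(BJ)/def2-SVP in the gas phase, in electronic energy, between the separate, relaxed molecules of the two sides. The fourth stands at a reaction energy of -35.2 kcal/mol at M06-2X/6-311+G(d,p)//B3LYP-D3(BJ)/def2-SVP in the gas phase, in electronic energy, between the separate, relaxed molecules of the two sides. The order ends with a reaction energy of -37.0 kcal/mol at M06-2X/def2-TZVP//B3LYP-D3(BJ)/def2-SVP in the gas phase, in electronic energy, between the separate, relaxed molecules of the two sides.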